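Groups first, read straight off the drawing: `O=[C:8]=[CH:3]Cl.c1ccc(CC[CH:6]=[O:9])cc1>>O=[C:8]1[C@H:3](Cl)[C@@H:6](CCc2ccccc2)[O:9]1`. On the ketene side, C3 carries one chlorine and one hydrogen, and its neighbour C8 carries the ketene oxygen, an unlabelled atom joined to C8 by a double bond. On the aldehyde side, C6 carries one hydrogen and a chain of two methylene groups that ends in a phenyl ring, and O9 is bonded to C6 alone. So the phenyl ring stands two carbons away from C6. The chlorine on C3 is the one halogen in the step. As drawn, from left to right, this step is a [2+2] cycloaddition of a ketene with a carbonyl compound to a beta-lactone.

Now the bookkeeping, partner by partner. The molecule `O=[C:8]=[CH:3]Cl` is chloroketene: C3 is double-bonded to C8, and C8 is double-bonded to its oxygen as well, so C8 is the central carbon of two adjacent double bonds. The molecule `[O:9]=[CH:6]CCc1ccccc1` is an aldehyde, with C6 double-bonded to O9.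

Two bonds form in this step. C3-C6 forms, joining the chlorine-bearing carbon of the ketene to the aldehyde carbon. C8-O9 forms, joining the central carbon of the ketene to the aldehyde oxygen. Nothing is drawn as breaking. The two double bonds that the reacting atoms share each give up one bond instead: C3-C8 drops to a single bond, and C6-O9 drops to a single bond. The double bond from C8 to the unlabelled oxygen stays, and in the product it is the carbonyl group of the lactone.

Counting neighbours makes the same point atom by atom. C3 goes from three neighbours to four, and so does C6. C8 goes from two neighbours to three, and O9 goes from one to two.

Going round the product `O=[C:8]1[O:9][C@H:6](CCc2ccccc2)[C@H:3]1Cl`, the atoms run C8, C3, C6, O9 and back to C8. The lactone ring of the product has four atoms, three carbons and one oxygen. The chlorine and the phenylethyl chain end up on neighbouring ring carbons, C3 and C6, each of which keeps its hydrogen, and the product is drawn with a defined configuration at both.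

Counted from the complex of the two partners, the energies are electronic, at B3LYP-D3(BJ)/def2-SVP in the gas phase; how far a bond has come is measured by the share made of its change in Wiberg bond order from end to end of the path. 18.6 kcal/mol is the barrier, -31.2 kcal/mol the reaction energy. At the saddle point C3-C6 measures 2.45 Å (bond order 0.26) and C8-O9 measures 1.67 Å (bond order 0.54). 39%: so far, on the mean, the two forming bonds have come at the saddle point; over 342 steps of the class, computed alike, the median is 34%, and the middle eight tenths run from 29% to 41%: this step lies inside that span. Up to a reaction energy of -30.7 kcal/mol, their median, these steps make up the more downhill half, with saddle points at a median of 32%; the other half at 36%: 4 points apart, the more downhill half the less far along, but step by step the tie is weak (a correlation of +0.33 between reaction energy and progress; under +0.50): in this class the two halves do not part clearly; this step is of the more downhill half. Three classes computed alike, in the order of their median reaction energies, each with that median and with the median of how far the bonds have come at its saddle points: 233 steps of the kind a 1,3-dipolar cycloaddition of a diazo compound to an alkyne: -44.0 kcal/mol, 27%; this step's own class, 342 steps: -30.7 kcal/mol, 34%; 210 steps of the kind an electrocyclic ring opening of a cyclobutene: -9.5 kcal/mol, 45%. Within 7 points of the median of this step's class: there lie eight of ten or more of its steps, and so much a next step of the class has to allow for.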